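Which groups sit on the reacting atoms? In `C=C[N:9]=[N+:2]=[N-:6]` a vinyl group stands on N9, the end of a chain of three nitrogen atoms. In `CC[C:7](C)=[CH2:8]` a methyl and an ethyl group stand on C7, and C8 is a methylene end. The right-hand side of the reaction is the single molecule `C=C[N:9]1[N:2]=[N:6][C@:7](C)(CC)[CH2:8]1`.

The step drawn here, read from left to right, is a 1,3-dipolar cycloaddition of an azide to an alkene.

What is each molecule? The nitrogen chain is an azide, with a formal positive charge on N2 and a formal negative charge on N6. The other reactant is an alkene, drawn with a double bond between C7 and C8. The product is a neutral ring of five atoms: N9, N2, N6, C7 and C8.

Which bonds are new? Two bonds form. N9-C8 joins the nitrogen bearing the vinyl group to the methylene end, and N6-C7 joins the terminal nitrogen to the alkene carbon bearing the methyl and ethyl groups.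

Which bonds are gone? C8-C7 drops to a single bond, and N9-N2 drops to a single bond. Nothing breaks entirely: each pair of atoms bonded on the left stays bonded on the right.

What does the drawing show at the ring atoms? C7 is a stereocentre in the product, drawn with one configuration. The one double bond in the ring stands between N2 and N6.

Both reaction energies are taken between the separate, relaxed molecules of the two sides, the reactant side's energy being taken off the product side's; energies, geometries and harmonic frequencies alike come from B3LYP-D3(BJ)/def2-SVP, gas phase; the class is one in which two molecules become one; free energies are for ideal gases at 298.15 K, each species at 1 atm. In electronic energy the reaction energy is -32.3 kcal/mol, in free energy -15.0 kcal/mol: this step's correction comes to +17.3 kcal/mol. +14.4 kcal/mol is the entropy term by itself: two freely moving molecules have become one, which trades translation and rotation for vibration; beside the entropy term stands +2.9 kcal/mol of zero-point energy and thermal enthalpy. Whatever the class, over 22,021 computed steps in which two molecules become one, the largest with 28 non-hydrogen atoms, the middle one of the corrections is +18.1 kcal/mol; four in five stay between +16.1 kcal/mol and +19.7 kcal/mol; where no class is known, add 18.1 kcal/mol to the electronic reaction energy and keep a margin of 2.0 kcal/mol. That margin comes from the classes counted, most of them cycloadditions, and does not hold for every class: many steps that join two molecules add only about 15 kcal/mol. Narrowed to this class (636 counted steps) the median correction is +17.5 kcal/mol and four in five fall between +16.6 kcal/mol and +18.5 kcal/mol; this step lies inside that range. The class's rule gives a further step's reaction energy in free energy as its electronic reaction energy plus 17.5 kcal/mol, give or take 1.0 kcal/mol (how far that range reaches from its median); a margin here is on the correction alone, not on the reaction energy's own accuracy. This step by the coarser rule: -14.2 kcal/mol, against -15.0 kcal/mol from the calculation, a gap of 0.8 kcal/mol, inside that rule's margin of 2.0 kcal/mol. With the class known, -32.3 kcal/mol plus 17.5 kcal/mol comes to -14.8 kcal/mol, which leaves 0.2 kcal/mol to the computed -15.0 kcal/mol, inside the class's margin of 1.0 kcal/mol; on this step the class's rule is the closer of the two.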